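Follow the step between a thiol and a carbonyl oxide along its path, and say how high its barrier is.

The carbonyl oxide `[O-][O+]=C1CCC1` holds a four-membered carbon ring, and the thiol `CCCCCS` holds a straight chain of five carbons. With labels on the reacting atoms, the step is `C1C[C:9](=[O+:8][O-:3])C1.CCCCC[SH:7]>>CCCCC[S:7][C:9]1([O:8][OH:3])CCC1`. C9 stands in the ring between two methylene groups and carries a double bond to O8, which bears a positive formal charge. O8 is joined to O3, the terminal oxygen, with a negative formal charge. S7 carries the pentyl chain on one side and H7 on the other.

The step drawn here, read from left to right, is an addition of the S-H bond of a single thiol molecule across a carbonyl oxide, computed in the gas phase.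

Comparing the two sides of the drawing, C9-S7 forms, O3-H7 forms, S7-H7 breaks and C9-O8 drops to a single bond. H7 thus passes from S7 to O3, and C9 ends with S7 and O8 on it besides its two ring neighbours. O8 stays joined to O3, which now carries the former H7.

For the path itself, unless the sentence names something else, read every energy as electronic energy at B3LYP-D3(BJ)/def2-SVP in the gas phase and every barrier as measured from the complex of the two partners. For the bonds, bond orders are Wiberg bond orders in the IAO basis. What stays open is where on the path the transition state lies, how high it stands, and how the bonds move relative to one another.

Start the walk at S7, with its distances to C9 and to H7, and at O3, with its distance to the former H7. Once 2% of the stretch of the path in which the bonds change lies behind, the electronic energy at B3LYP-D3(BJ)/def2-SVP in the gas phase has come to 1.1 kcal/mol above the complex of the two partners; C9-S7 measures 2.88 Å (bond order 0.10), O3-H7 measures 1.83 Å (0.10), S7-H7 measures 1.39 Å (0.87).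

Where does the transition state lie? The transition state comes at 28% of the stretch of the path in which the bonds change. Look again at S7, C9, O3 and H7 at that place. Once 28% of the stretch of the path in which the bonds change lies behind, the electronic energy at B3LYP-D3(BJ)/def2-SVP in the gas phase has come to 2.5 kcal/mol above the complex of the two partners; C9-S7 measures 2.62 Å (bond order 0.27), O3-H7 measures 1.50 Å (0.25), S7-H7 measures 1.48 Å (0.71).

How high is the barrier? The calculation finds a 2.5 kcal/mol barrier at B3LYP-D3(BJ)/def2-SVP in the gas phase, in electronic energy, above the complex of the two partners. Beside it stands a 4.7 kcal/mol barrier at ωB97M-V/def2-TZVP//B3LYP-D3(BJ)/def2-SVP in the gas phase, in electronic energy, above the complex of the two partners.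

How far have the bond changes come at the transition state? Judged by how far the bond changes have come at the transition state, 24% on average (under 40% early, over 60% late), the transition state is early; the per cent of the stretch says where it lies on the way, which is another measure. How do O3-H7 and S7-H7 compare at the transition state? O3-H7 and S7-H7 are about equally far along at the transition state.

Do O3-H7 and S7-H7 change together or one after the other along the path? Along the path O3-H7 and S7-H7 change together. Where in the stretch does each of C9-S7, O3-H7 and S7-H7 reach its midpoint? O3-H7 is half changed at 34% of the stretch of the path in which the bonds change; S7-H7 is half changed at 35% of that stretch; C9-S7 is half changed at 39% of that stretch. In the calculation, the path runs in one stage.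

Finally, the point at 28% of the stretch of the path in which the bonds change is not the path's end: its energy stands 36.7 kcal/mol above the minimum at the product end of the path. The step has a reaction energy of -34.2 kcal/mol at B3LYP-D3(BJ)/def2-SVP in the gas phase, in electronic energy, between the minima at the two ends of the path.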